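I start with the drawing. The azide is `Clc1ccc([N:2]=[N+:8]=[N-:7])cc1`. N2 carries the chlorophenyl ring, N8 is the middle nitrogen, and N7 is the bare terminal nitrogen. The alkyne is `CS[C:9]#[C:1]C`. C9 carries the methylthio group and C1 carries the methyl group. So each molecule has two different ends, and I see two ways to join them.

One way is `Clc1ccc([N:2]=[N+:8]=[N-:7])cc1.CS[C:9]#[C:1]C>>CS[c:9]1[n:2](-c2ccc(Cl)cc2)[n:8][n:7][c:1]1C`. There N2-C9 forms and N7-C1 forms. The methylthio group ends up on the ring carbon beside the aryl-bearing nitrogen, and the product is `CSc1c(C)nnn1-c1ccc(Cl)cc1`. I call this the path with the methylthio-bearing carbon at substituted nitrogen.

The other way is `Clc1ccc([N:2]=[N+:8]=[N-:7])cc1.CS[C:9]#[C:1]C>>CS[c:9]1[n:7][n:8][n:2](-c2ccc(Cl)cc2)[c:1]1C`. There N2-C1 forms and N7-C9 forms. Now the methyl group stands on the ring carbon beside the aryl-bearing nitrogen, and the product is `CS[c:9]1[n:7][n:8][n:2](-c2ccc(Cl)cc2)[c:1]1C`. This is the path with the methylthio-bearing carbon at terminal nitrogen. A five-membered ring closes in either product. I fix the contrast in my head: N2 meets C9 in one path, and N2 meets C1 in the other.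

What would a forecaster say from the structures alone? The forecaster reasoned that the sulfur lone pair would feed into the triple bond. It thought that this would push electron density onto C1. The aryl group on N2 should make the azide an acceptor. Its empty orbital was thought to be concentrated on N7. The forecaster pictured N7 approaching C1 with N2 closing onto C9. Sulfur should then stabilize partial positive charge on C9. The reverse pairing would invert the polarity match. The forecaster judged that the methylthio group beside the aryl ring would cost something. It judged that electronics would outweigh that cost. The forecaster expected that the path with the methylthio-bearing carbon at substituted nitrogen would have the lower barrier.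

The setting, unless another is named: electronic energy, ωB97M-V/def2-TZVP//B3LYP-D3(BJ)/def2-SVP, the gas phase, with a barrier measured from the separated molecules. The blind forecast that the methylthio-bearing carbon at substituted nitrogen path would have the lower barrier does not hold: the barrier in electronic energy above the separated molecules at ωB97M-V/def2-TZVP//B3LYP-D3(BJ)/def2-SVP in the gas phase on the methylthio-bearing carbon at terminal nitrogen path, 19.9 kcal/mol, and that on the methylthio-bearing carbon at substituted nitrogen path, 20.5 kcal/mol, are about the same.

Next I go to the geometry of each saddle point. By bond order is meant the Wiberg bond order in the IAO basis, at B3LYP-D3(BJ)/def2-SVP.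

I begin with the path with the methylthio-bearing carbon at substituted nitrogen. Its optimised structure has lengths of 2.27 Å for N2-C9 and 2.08 Å for N7-C1 at the transition state of the methylthio-bearing carbon at substituted nitrogen path. N2-C9 at the transition state of the methylthio-bearing carbon at substituted nitrogen path, 2.27 Å, is longer than N7-C1, 2.08 Å. I turn from distance to bond order. N2-C9 stands at 20% of its change in bond order at the transition state of the methylthio-bearing carbon at substituted nitrogen path, and N7-C1 stands at 25% of its change in bond order. N7-C1 and N2-C9 are about equally far along at the transition state of the methylthio-bearing carbon at substituted nitrogen path.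

I do the same for the path with the methylthio-bearing carbon at terminal nitrogen. Here the computed saddle point has lengths of 2.24 Å for N2-C1 and 2.15 Å for N7-C9 at the transition state of the methylthio-bearing carbon at terminal nitrogen path. N7-C9 at the transition state of the methylthio-bearing carbon at terminal nitrogen path, 2.15 Å, is shorter than N2-C1, 2.24 Å. Again I go to bond order. N2-C1 stands at 20% of its change in bond order at the transition state of the methylthio-bearing carbon at terminal nitrogen path, and N7-C9 stands at 24% of its change in bond order. N7-C9 and N2-C1 are about equally far along at the transition state of the methylthio-bearing carbon at terminal nitrogen path.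

Where do the two saddle points stand on their way to the ring? The transition state is early in both paths.

Now the gap between the two barriers. The barrier in electronic energy above the separated molecules at ωB97M-V/def2-TZVP//B3LYP-D3(BJ)/def2-SVP in the gas phase of the methylthio-bearing carbon at substituted nitrogen path and that of the methylthio-bearing carbon at terminal nitrogen path lie 0.6 kcal/mol apart, which counts as about the same. The methylthio-bearing carbon at terminal nitrogen path and the methylthio-bearing carbon at substituted nitrogen path lie too close to name a winner.

What about the two products? The reaction energy in electronic energy between the separate, relaxed molecules of the two sides at ωB97M-V/def2-TZVP//B3LYP-D3(BJ)/def2-SVP in the gas phase on the methylthio-bearing carbon at terminal nitrogen path, -70.1 kcal/mol, and that on the methylthio-bearing carbon at substituted nitrogen path, -70.2 kcal/mol, are about the same.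

One last question: how do the two barriers look at the level that built the geometries? The barrier in electronic energy above the separated molecules at B3LYP-D3(BJ)/def2-SVP in the gas phase on the methylthio-bearing carbon at terminal nitrogen path, 14.4 kcal/mol, and that on the methylthio-bearing carbon at substituted nitrogen path, 14.2 kcal/mol, are about the same.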